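In `COC(=O)[C:10]1=[C:7](OC)[N:2](C)[C:5](=[O:1])[C:9]1=[O:4]>>COC(=O)[C:10](/[C:7](OC)=[N:2]/C)=[C:9]=[O:4].[C-:5]#[O+:1]`, the bonds that have to be broken are N2-C5 and C5-C9, and no bond has to be made between atoms that were apart. As drawn, from left to right, this step is a loss of carbon monoxide from a pyrrole-2,3-dione to an imidoylketene. The reactant is built on a five-membered ring of N2, C5, C9, C10 and C7. C5 and C9 are adjacent ring carbonyl carbons, with O1 on C5 and O4 on C9. N2 bears a methyl group, C7 a methoxy group and C10 a methyl ester group, and a ring double bond joins C7 to C10. Breaking N2-C5 and C5-C9 opens the ring and releases C5 with O1 as carbon monoxide, in which C5-O1 is drawn as a triple bond. In the open chain, N2-C7 rises to a double bond and C10-C7 drops to a single bond. C9-C10 rises to a double bond, and C9 then stands between C10 and O4, double-bonded to both, as the ketene carbon. Barriers are heights above the reactant at its lowest located minimum; every structure stays as optimised in the gas phase; a solvent model changes the energy alone; the barriers told here are electronic energies, all at B3LYP-D3(BJ)/def2-SVP. The barrier of this step is 46.6 kcal/mol in the gas phase, 52.5 kcal/mol in a conductor-like polarizable continuum model of acetonitrile; the shift with the change of medium is +5.9 kcal/mol. Among the steps counted for the class, 245 in all, the median of the shifts is +5.1 kcal/mol, and +4.0 kcal/mol to +6.0 kcal/mol is the span of eight in ten; this step belongs to those counted and lies within that span. With a further step of the class in view, add 5.1 kcal/mol to its barrier in the gas phase to estimate the one in the conductor-like model of acetonitrile, plus or minus 1.1 kcal/mol, the span's greatest distance from the median; no error of a continuum model is in that margin, only the spread of the shift. For the step at hand, 46.6 kcal/mol plus 5.1 kcal/mol gives 51.7 kcal/mol, while the conductor-like model of acetonitrile gives 52.5 kcal/mol, a distance of 0.8 kcal/mol, inside the margin; without the 5.1 kcal/mol of the rule the gap is 5.9 kcal/mol.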